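`C/[N:4]=[C:7](\C)[CH:2]([NH2:1])[CH2:8]C`

C8-C7, N4-H1, C2-C8 and N1-H1 are the bonds to be made and broken in this reaction: `C/[N:4]=[C:7](\C)[CH:2]([NH2:1])[CH2:8]C>>[H]/[N:1]=[CH:2]/[C:7](C)([NH:4]C)[CH2:8]C`. Sorted by what happens to the bonds, this step stands with steps that start from one molecule, from two public data sets, recomputed at one level, in which likewise a carbon-carbon bond forms, a hydrogen-nitrogen bond forms, a carbon-carbon bond breaks, a hydrogen-nitrogen bond breaks, a carbon-nitrogen single bond becomes a double bond and a carbon-nitrogen double bond becomes a single bond. Membership goes by the changing bonds and by which of them share an atom, not by what else the molecule bears; the largest member has 10 non-hydrogen atoms.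

What is the starting molecule? It is one open chain with a single carbon-nitrogen double bond, C7-N4. N4 and C7 each bear a methyl group. C7 is joined to C2, a carbon with one hydrogen. C2 also bears an amino group on N1, whose two hydrogens include H1, and an ethyl group attached through its methylene carbon C8.

Which bonds change? C2-C8 breaks and C8-C7 forms, which puts the ethyl group on C7 in place of C2. N1-H1 breaks and N4-H1 forms, which puts H1 on N4 in place of N1. C2-N1 rises to a double bond and C7-N4 drops to a single bond. At the saddle point the reacting atoms form a ring of six atoms.

What is new in the product? C7 is a quaternary carbon bearing methyl, ethyl, C2 and the methylamino nitrogen N4. C2 keeps one hydrogen beside its double bond to N1, which bears one hydrogen.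

Measured from the minimum at the reactant end of the path, the two barriers share one level, B3LYP-D3(BJ)/def2-SVP in the gas phase, which also gave geometries and harmonic frequencies; in this class one molecule passes through the saddle point. The energy that vibrations keep at absolute zero, the zero-point energy, differs between starting point and saddle point: that difference is added to the electronic barrier. In electronic energy the barrier is 54.7 kcal/mol, with zero-point energy 51.6 kcal/mol: this step's correction comes to -3.1 kcal/mol. Among 39 steps of this class the correction runs from -4.8 kcal/mol to -2.6 kcal/mol in four cases of five, with -3.5 kcal/mol as its median; the step told here lies inside that range. On a further step of the class take 3.5 kcal/mol off the electronic barrier and keep a margin of 1.3 kcal/mol: that held in at least four of five counted steps. What the median correction gives here, 51.2 kcal/mol, misses the computed 51.6 kcal/mol by 0.4 kcal/mol: inside the margin.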